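Bonds to make and break in `[CH:7]#[CH:1].FC(F)O[BH:5]OC(F)F>>FC(F)O[B:5](OC(F)F)[CH:7]=[CH2:1]`: C7-B5 and C1-H5 form, B5-H5 breaks.

The step drawn here, read from left to right, is a hydroboration of an alkyne by a free monomeric borane, boron and hydrogen adding to one side over four centres.

Note to self on the two molecules. The alkyne, `[CH:7]#[CH:1]`, is acetylene, the bare two-carbon case: C7 and C1 are joined by a triple bond, and each carries one hydrogen of its own, with no substituent at either end. The two ends are alike as drawn, and the label C7 simply marks the carbon that ends up bonded to boron. The borane, `FC(F)O[BH:5]OC(F)F`, has three bonds at B5 as drawn: one to H5 and one to each of two difluoromethoxy groups, both attached through oxygen. Each of those groups has a carbon bearing two fluorines and one hydrogen, one oxygen away from B5. Neither molecule carries a formal charge, and no ring stands in any of the three drawn molecules. New in the product, `[CH2:1]=[CH:7][B:5](OC(F)F)OC(F)F`: C7-C1 is a double bond, C7 bears B5 and its own hydrogen, C1 is a methylene end with the former H5 and its own hydrogen, and B5 has C7 where it had H5.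

In this class two molecules meet at the saddle point; level, geometries and harmonic frequencies: B3LYP-D3(BJ)/def2-SVP; ideal gases, 298.15 K, 1 atm each; barriers count from the separated molecules. Three terms lead from the electronic barrier to the free energy of activation: zero-point energy, thermal enthalpy, and minus the temperature times the entropy, each as a change. In electronic energy the barrier is 18.4 kcal/mol, in free energy 29.4 kcal/mol: this step's correction comes to +11.0 kcal/mol. +11.4 kcal/mol is the entropy term by itself: where two molecules moved and turned freely, one unit does so at the saddle point, and the rest has become vibration. The class is counted over 76 steps: their median correction is +13.5 kcal/mol, and four in five of them fall between +10.9 kcal/mol and +14.5 kcal/mol; the step told here lies inside that range. Adding 13.5 kcal/mol to the electronic barrier of each of these steps gave the one in free energy to within 2.6 kcal/mol in at least four cases in five: the margin to keep. Applied here the rule yields 31.9 kcal/mol, the calculation 29.4 kcal/mol; that leaves 2.5 kcal/mol, which is inside the margin.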